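Start with what hangs on the ring of `O=[C:7]1[N:1](O)[CH2:6][CH2:8]1`: N1 carries a hydroxy group, C7 next to it carries the carbonyl oxygen, and C6 and C8 are plain methylene groups with two hydrogens each. The ring has four atoms, joined round as N1, C7, C8 and C6, and it is a cyclic amide, with the carbonyl carbon C7 bonded directly to the nitrogen N1. The molecule is neutral as drawn, and so are both products. The whole step as drawn is `O=[C:7]1[N:1](O)[CH2:6][CH2:8]1>>[CH2:8]=[CH2:6].O=[C:7]=[N:1]O`. What is called its class here: steps of two public data sets, computed anew, whose bonds form, break and change in order between the same elements and in the same pattern as this one's.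

Every ring atom takes part. C8-C7 breaks, which parts the carbonyl carbon from its methylene neighbour. C6-N1 breaks, which parts the nitrogen from its methylene neighbour. These two ring bonds share no atom, and losing both of them splits the one molecule into two. The remaining two ring bonds stay in place and change in kind: C6-C8 rises to a double bond, and N1-C7 rises to a double bond. At the saddle point the reacting atoms C6, C8, C7 and N1 form a ring of four atoms. The carbonyl oxygen stays on C7, the hydroxy group stays on N1, and no hydrogen changes its atom. What comes out is ethene, `C=C`, with its new double bond between the two methylene groups, and hydroxy isocyanate, `O=[C:7]=[N:1]O`, in which C7 now bears double bonds to both its oxygen and N1.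

On geometries from B3LYP-D3(BJ)/def2-SVP throughout: electronic energies in the gas phase, with barriers from the minimum at the reactant end of the path. From B3LYP/def2-SVP to B3LYP-D3(BJ)/def2-SVP this step's barrier goes from 48.2 kcal/mol to 47.9 kcal/mol: by -0.3 kcal/mol. Among the 85 steps of its class computed alike the median move is -0.5 kcal/mol; between -0.8 kcal/mol and +0.1 kcal/mol lie eight of ten: this step lies inside that span. The class's median move, -0.5 kcal/mol, is small: what counts on a next step of this class computed alike is the allowance: the barrier at B3LYP/def2-SVP with the median added came within 0.6 kcal/mol of the barrier at B3LYP-D3(BJ)/def2-SVP in eight of ten or more of these steps. For this step too the sum came within the allowance: 47.7 kcal/mol, 0.2 kcal/mol from its barrier at B3LYP-D3(BJ)/def2-SVP; taken as it is, the barrier at B3LYP/def2-SVP misses that at B3LYP-D3(BJ)/def2-SVP by 0.3 kcal/mol; this step is itself among the 85 steps counted.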